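Start with the two drawings, the chloro member `CS[C:9]1=[CH:10][C@@:7]2(Cl)[CH:4]=[CH:6][C@@H:5]1[O:2][C:3]2=O` and the methoxy member `CO[C@@:7]12[CH:4]=[CH:6][C@@H:5]([O:2][C:3]1=O)[C:9](SC)=[CH:10]2`. Each is a bridged ring system with two bridgehead carbons, C5 and C7. Three bridges join them: C3 and O2 as the ester link, C4 and C6 as one alkene, C10 and C9 as the other alkene. C5 carries a hydrogen, and its neighbour C9 carries the methylthio group. C7 carries the group that varies, and its neighbour C3 is the carbonyl carbon of the ester link. The reaction as drawn for the chloro member is `CS[C:9]1=[CH:10][C@:7]2(Cl)[C:3](=O)[O:2][C@H:5]1[CH:6]=[CH:4]2>>O=[C:3]=[O:2].CS[c:9]1[cH:5][cH:6][cH:4][c:7](Cl)[cH:10]1`, and the methoxy member is drawn to do the same thing. Any chemist can see what has to go: C7-C3 breaks, C5-O2 breaks, carbon dioxide leaves, and the six remaining carbons are left as a benzene ring. The one change, chloro for methoxy, sits on C7, an atom that loses a bond. Everything else in the two molecules is identical.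

The forecaster reasoned that C7 would be short of electrons at the transition state. It reasoned that the departing carboxyl fragment would hold the electron pair of C7-C3. A methoxy group should feed its oxygen lone pair straight into C7 as that bond lengthens. A chloro group would give far less help and might pull electrons away. The forecaster expected the methoxy member to have the lower barrier, and it guessed a size for the gap.

Barriers are counted from the reactant at its lowest located minimum; unless something else is named they are given in electronic energy, in the gas phase, at ωB97M-V/def2-TZVP//B3LYP-D3(BJ)/def2-SVP. The blind forecast that the methoxy member would have the lower barrier holds: the barrier in electronic energy above the reactant at its lowest located minimum at ωB97M-V/def2-TZVP//B3LYP-D3(BJ)/def2-SVP in the gas phase for the methoxy member, 19.8 kcal/mol, is lower than that for the chloro member, 21.1 kcal/mol. As for the size of the gap, the blind forecast of 3.0 kcal/mol for the gap by which the methoxy member would lie below the other, both barriers taken in electronic energy above the reactant at its lowest located minimum at ωB97M-V/def2-TZVP//B3LYP-D3(BJ)/def2-SVP in the gas phase, came out 1.7 kcal/mol too large, which counts as a hit. Set side by side, the barrier in electronic energy above the reactant at its lowest located minimum at ωB97M-V/def2-TZVP//B3LYP-D3(BJ)/def2-SVP in the gas phase of the methoxy member lies 1.3 kcal/mol below that of the chloro member.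

Now to the transition states, and to the atom that carries the change. C7 is the place to begin, with its bond to C3 among the two that break. By bond order is meant the Wiberg bond order in the IAO basis, by charge the IAO charge, at B3LYP-D3(BJ)/def2-SVP. On C7 itself, the charge on C7 at the transition state of the chloro member, -0.04 e, is more negative than that at the transition state of the methoxy member, 0.16 e. The carbon at the other end of that bond is C3. The chloro member has a charge of 0.52 e on C3 at the transition state of the chloro member, and the methoxy member has a charge of 0.50 e on C3 at the transition state of the methoxy member.

C5-O2 is the other bond that breaks, and it stands on the opposite bridgehead from the group. Here, with both breaking bonds in view, the two members are about the same in the mean share of their change in bond order that the two breaking bonds have made, the charge on C5, the charge on O2 and the synchronicity, all at the transition state.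

Then comes the end of the step, where carbon dioxide is gone and each member stands as a substituted benzene ring. At that end, the reaction energy in electronic energy between the separate, relaxed molecules of the two sides at ωB97M-V/def2-TZVP//B3LYP-D3(BJ)/def2-SVP in the gas phase for the chloro member, -45.5 kcal/mol, and that for the methoxy member, -46.5 kcal/mol, are about the same. Finally, the barrier in electronic energy above the reactant at its lowest located minimum at B3LYP-D3(BJ)/def2-SVP in the gas phase for the chloro member, 16.1 kcal/mol, is higher than that for the methoxy member, 14.6 kcal/mol.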